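The forecaster thought at once of a bridged bicyclic lactone when it saw the left-hand structure. The step as drawn, with labels on the reacting atoms, is `COC(=O)[C:6]1=[CH:8][C@H:1]2[O:7][C:11](=O)[C@@H:2]1[C:4](C)=[C:9]2OC>>COC(=O)[c:6]1[cH:8][cH:1][c:9](OC)[c:4](C)[cH:2]1.O=[C:11]=[O:7]`. The step drawn here, read from left to right, is a retro-Diels-Alder loss of carbon dioxide from the bicyclic adduct of a 2-pyrone and an alkyne. The six-membered carbon ring runs through C1, C8, C6, C2, C4 and C9. The ester group stands on C6, the methyl group on C4 and the methoxy group on C9, and a bridge of O7 and the carbonyl carbon C11 spans C1 and C2. Two bonds break, C2-C11 and C1-O7. O7 and C11 depart in `O=C=O`, and the six ring carbons remain as the benzene ring of `COC(=O)c1ccc(OC)c(C)c1`.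

The forecaster reasoned that the release of a very stable neutral molecule and the gain of a benzene ring should make the step strongly exothermic. It reasoned that this gain should lower the barrier to loss of carbon dioxide, and it guessed a figure for that barrier. The forecaster expected the two bonds to stretch unequally. Positive charge building at C1 should be stabilized by the neighbouring methoxy-bearing alkene, and the leaving oxygen should accept negative charge well. C2 was thought to get no such help from the neighbouring ester-bearing C6. The forecaster concluded that C1-O7 would be the longer bond at the transition state, and it guessed a length for each of the two. It judged that the elongation of both bonds would balance the exothermicity, and it pictured a central transition state.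

Take the carbon-carbon bond of the bridge. The calculation has C2-C11 measuring 1.54 Å at the reactant end of the path, and then C2-C11 measuring 1.71 Å at the transition state. The forecast of 2.05 Å for C2-C11 was 0.34 Å too long. The carbon-oxygen bond of the bridge comes next. Here the optimised geometries show C1-O7 measuring 1.46 Å at the reactant end of the path, and then C1-O7 measuring 1.92 Å at the transition state. The forecast of 2.15 Å for C1-O7 was 0.23 Å too long.

The energy of the step is the next question. Barriers are counted from the minimum at the reactant end of the path; unless something else is named they are given in electronic energy, in the gas phase, at ωB97M-V/def2-TZVP//B3LYP-D3(BJ)/def2-SVP. The step as a whole carries a -51.2 kcal/mol reaction energy in electronic energy between the minima at the two ends of the path at ωB97M-V/def2-TZVP//B3LYP-D3(BJ)/def2-SVP in the gas phase. For the climb to the transition state, the calculation arrives at a barrier in electronic energy above the minimum at the reactant end of the path at ωB97M-V/def2-TZVP//B3LYP-D3(BJ)/def2-SVP in the gas phase that comes to 20.2 kcal/mol. The blind forecast of 27.0 kcal/mol for the barrier in electronic energy above the minimum at the reactant end of the path at ωB97M-V/def2-TZVP//B3LYP-D3(BJ)/def2-SVP in the gas phase was 6.8 kcal/mol too high.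

What remains is the look of the transition state. The path runs in one stage. By bond order is meant the Wiberg bond order in the IAO basis, by charge the IAO charge, at B3LYP-D3(BJ)/def2-SVP. In the bridge, the computed structure has a bond order of 0.69 for C2-C11 at the transition state and a bond order of 0.46 for C1-O7. The ring bonds at C2 show a bond order of 1.07 for C2-C6 and a bond order of 1.07 for C2-C4. Around C1 the ring has a bond order of 1.16 for C8-C1 and a bond order of 1.14 for C1-C9. The two ring bonds drawn double in the reactant come in with a bond order of 1.65 for C6-C8 and a bond order of 1.55 for C4-C9. In the departing unit, the calculation has a bond order of 1.37 for O7-C11. C2-C11 has made 24% of its change in bond order, and C1-O7 has made 49% of its change in bond order. Along the path C2-C11 lags behind C1-O7. The two breaking bonds have made 37% of their change in bond order on average at the transition state, with a synchronicity of 0.66 at the transition state. The blind forecast that the transition state would be central does not hold: the transition state is early.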